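`CC[N+:4](=[CH2:8])[O-:9].CCS(=O)(=O)[C:1]#[N:7]`

Two new bonds have to be made in this step, C8-N7 and O9-C1, and the drawing shows no bond that breaks outright. As drawn, the reaction is `CC[N+:4](=[CH2:8])[O-:9].CCS(=O)(=O)[C:1]#[N:7]>>CCS(=O)(=O)[C:1]1=[N:7][CH2:8][N:4](CC)[O:9]1`.

Start with the left-hand partner, `[CH2:8]=[N+:4]([O-:9])CC`. C8 is a methylene end, double-bonded to N4. N4 carries the ethyl group and the positive charge, and O9 is bonded to N4 and carries the negative charge. So C8 and O9 are the two ends of a three-atom unit, C8, N4 and O9. The right-hand partner, `CCS(=O)(=O)[C:1]#[N:7]`, is a nitrile: C1 is triple-bonded to N7, and C1 also carries the sulfonyl group with its ethyl chain. C1 and N7 are therefore the two atoms that take up those ends. C8 ends up bonded to N7, and O9 ends up bonded to C1.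

In the product, `CC[N:4]1[CH2:8][N:7]=[C:1](S(=O)(=O)CC)[O:9]1`, C8-N4 drops to a single bond. N7-C1 is drawn double there, where the nitrile has it triple. N4 still carries the ethyl group, C1 still carries the sulfonyl group, and neither N4 nor O9 bears a formal charge any more. The two ethyl groups, one on N4 and one on sulfur, take no part in the bond changes as drawn. The product's ring has five members: two carbons, two nitrogens and one oxygen.

As drawn, from left to right, this step is a 1,3-dipolar cycloaddition of a nitrone to a nitrile.

Anyone planning this step wants numbers on those two new bonds and on what they cost in energy. What follows is electronic energy at B3LYP-D3(BJ)/def2-SVP in the gas phase wherever nothing else is named, with each barrier counted from the complex of the two partners. The bond orders are of Wiberg's kind, in the IAO basis.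

Look at C8-N7 and O9-C1, the two new bonds: at 51% of the stretch of the path in which the bonds change the electronic energy at B3LYP-D3(BJ)/def2-SVP in the gas phase is 12.9 kcal/mol above the complex of the two partners, with C8-N7 at 2.13 Å (bond order 0.33), O9-C1 at 1.84 Å (0.44).

Where does the transition state lie? The transition state lies at 54% of the stretch of the path in which the bonds change.

How far have the bond changes come at that point? Judged by how far the bond changes have come at the transition state, 40% on average (under 40% early, over 60% late), the transition state is central; the per cent of the stretch says where it lies on the way, which is another measure. The path runs in one stage.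

How high is the barrier? The calculation gives a barrier of 13.0 kcal/mol in electronic energy above the complex of the two partners at B3LYP-D3(BJ)/def2-SVP in the gas phase. Beside it stands a barrier of 15.1 kcal/mol in electronic energy above the complex of the two partners at ωB97M-V/def2-TZVP//B3LYP-D3(BJ)/def2-SVP in the gas phase.

Now the same two bonds, C8-N7 and O9-C1, once more: at 97% of the stretch of the path in which the bonds change the electronic energy at B3LYP-D3(BJ)/def2-SVP in the gas phase is 12.0 kcal/mol below the complex of the two partners, with C8-N7 at 1.56 Å (bond order 0.91), O9-C1 at 1.39 Å (1.00). At 97% of that stretch the path is not yet at its end: the energy there lies 6.3 kcal/mol above the minimum at the product end of the path. The calculation finds a reaction energy in electronic energy between the minima at the two ends of the path at B3LYP-D3(BJ)/def2-SVP in the gas phase that comes to -18.3 kcal/mol.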